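Look first at what hangs on the reacting atoms in `C[CH:2]=[C:1](O)O.N[NH:6][CH:4]=O>>C[C@H:2]([C:1](O)(O)[CH:4]=O)[NH:6]N`. C1 carries two hydroxyl groups and has a double bond to C2. C2 carries a methyl group and one hydrogen. In the other partner, C4 is the formyl carbon, with its oxygen and its hydrogen, and it sits on N6. N6 carries one hydrogen and the amino group. Reading across the arrow, C4 ends up on C1 and N6 ends up on C2. So C1-C4 forms, C2-N6 forms, N6-C4 breaks, and C1-C2 drops to a single bond. Both hydroxyl groups stay on C1, and the methyl group stays on C2. At the transition state the reacting atoms form a ring of four atoms: C1, C2, N6 and C4.

The forecaster reasoned that a four-centre insertion of this kind would be an expensive step. It argued that no ring and no conjugated chain would be there to deliver the electrons. It also reasoned that the hydroxyl groups would push electron density onto C2 and leave C1 electron-poor. It thought that N6 would be the electron-rich end of the amide-like unit and that C4 would be the electron-poor end. The new bonds would then join like with like: C1 to C4 and C2 to N6. The forecaster expected N6-C4 to be a strong bond that would be hard to cleave. It judged that these points together would make for a costly climb.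

The forecaster expected the path to run in two stages. It reasoned that C1-C4 would close first. It thought that C4 would turn tetrahedral in that stage and that N6-C4 would weaken. Only then should N6 swing over to C2 and let go of C4. The forecaster concluded that the heavy rearrangement would come late on the path. It expected a late transition state that would look more like the product than the complex.

Now to the calculation itself, starting with the terms for its energies and bonds. Unless something else is named, an energy here is an electronic energy at B3LYP-D3(BJ)/def2-SVP in the gas phase, and a barrier is counted from the complex of the two partners. Bond orders are Wiberg bond orders in the IAO basis.

At any point of the path there are three distances to watch, each with its bond order: C1-C4, C2-N6 and N6-C4. The energy stands beside them. In the calculation, 1% into the stretch of the path in which the bonds change, the electronic energy at B3LYP-D3(BJ)/def2-SVP in the gas phase stands at 25.5 kcal/mol above the complex of the two partners; C1-C4 is 2.44 Å long (bond order 0.04), C2-N6 is 2.60 Å long (0.00), N6-C4 is 1.38 Å long (1.18).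

Where on this stretch does the transition state sit? The transition state lies at 36% of the stretch of the path in which the bonds change. And how high is it? The climb comes out in the calculation as a barrier of 62.1 kcal/mol in electronic energy above the complex of the two partners at B3LYP-D3(BJ)/def2-SVP in the gas phase. Beside it stands a barrier of 60.7 kcal/mol in electronic energy above the complex of the two partners at ωB97M-V/def2-TZVP//B3LYP-D3(BJ)/def2-SVP in the gas phase. As for that height, the blind forecast of 52.0 kcal/mol for the barrier in electronic energy above the complex of the two partners at B3LYP-D3(BJ)/def2-SVP in the gas phase was 10.1 kcal/mol too low.

At the transition state itself, the thing to do is compare C1-C4 with each of the other two bonds. C1-C4 is further along than C2-N6 at the transition state, and C1-C4 is further along than N6-C4 at the transition state. The blind forecast that the transition state would be late does not hold: judged by how far the bond changes have come, the transition state is central.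

Do the bonds change together or one after the other? A handy mark for each bond is the middle of its change. C1-C4 reaches half of its change at 31% of the stretch of the path in which the bonds change, C2-N6 reaches half of its change at 43% of that stretch, and N6-C4 reaches half of its change at 56% of that stretch. Turning to the sequence, the blind forecast that C1-C4 would change before N6-C4 along the path holds: along the path N6-C4 lags behind C1-C4. The forecast that the path would run in two stages does not hold: along the path the bonds change in one stage.

Past the transition state, the same three distances are worth reading again, along with the energy. Next, 51% into the stretch of the path in which the bonds change, the electronic energy at B3LYP-D3(BJ)/def2-SVP in the gas phase stands at 52.5 kcal/mol above the complex of the two partners; C1-C4 is 1.61 Å long (bond order 0.82), C2-N6 is 1.94 Å long (0.68), N6-C4 is 1.59 Å long (0.73). At 51% of that stretch the path is not yet at its end: the energy there lies 41.1 kcal/mol above the minimum at the product end of the path. The step as a whole carries a reaction energy in electronic energy between the minima at the two ends of the path at B3LYP-D3(BJ)/def2-SVP in the gas phase that comes to 11.4 kcal/mol.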